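`COc1ccccc1[CH2:6][c:4]1[n:9][o:8][c:7](=O)[o:1]1`

A: C4, the ring carbon between N9 and O1, carries the methylene C6, and C6 carries an ortho-methoxyphenyl ring.

B: And the other ring atoms?

A: N9 is bound to O8, O8 to C7, and C7 bears a carbonyl oxygen and closes onto O1. The drawn ring has five atoms.

B: What does the whole step look like?

A: It runs `COc1ccccc1[CH2:6][c:4]1[n:9][o:8][c:7](=O)[o:1]1>>COc1ccccc1[CH2:6][N:9]=[C:4]=[O:1].O=[C:7]=[O:8]`.

B: How would you class it?

A: As drawn, from left to right, this step is a loss of carbon dioxide from a dioxazolone to an isocyanate (the Lossen type).

B: Which bonds change?

A: C6-N9 forms, while C6-C4, N9-O8 and C7-O1 break. C4-O1 rises to a double bond, as does O8-C7.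

B: What would one expect from these structures?

A: The forecaster pictured C6 shifting from C4 to N9 as the ring opened. It reasoned that a benzylic carbon should carry partial positive charge well during that shift. It expected the methoxy-bearing ring to help further. The forecaster judged that N9-O8 would have to stretch and the ring distort before the new bond gained much strength. It expected that cost to stand against the help of the migrating group.

B: And the energy of the products?

A: The forecaster reasoned that a ring held by a weak nitrogen-oxygen single bond would give way to two very stable cumulated molecules. It thought the arene would be a spectator in both minima.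

B: How high is the climb in the calculation?

A: Energies are given in electronic energy at ωB97M-V/def2-TZVP//B3LYP-D3(BJ)/def2-SVP in the gas phase, unless something else is named, and a barrier is counted from the reactant at its lowest located minimum. On that footing the calculation gives a barrier in electronic energy above the reactant at its lowest located minimum at ωB97M-V/def2-TZVP//B3LYP-D3(BJ)/def2-SVP in the gas phase that comes to 43.0 kcal/mol. The blind forecast of 34.0 kcal/mol for the barrier in electronic energy above the reactant at its lowest located minimum at ωB97M-V/def2-TZVP//B3LYP-D3(BJ)/def2-SVP in the gas phase came out 9.0 kcal/mol too low.

B: What comes next, beyond the bare electronic energy?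

A: Next in line stands a barrier in electronic energy with zero-point energy above the reactant at its lowest located minimum at ωB97M-V/def2-TZVP//B3LYP-D3(BJ)/def2-SVP in the gas phase that comes to 39.9 kcal/mol. Then comes a barrier in enthalpy above the reactant at its lowest located minimum at ωB97M-V/def2-TZVP//B3LYP-D3(BJ)/def2-SVP in the gas phase that comes to 40.6 kcal/mol.

B: And free energy?

A: The saddle point shows a barrier in free energy (harmonic, 1 atm) above the reactant at its lowest located minimum at ωB97M-V/def2-TZVP//B3LYP-D3(BJ)/def2-SVP in the gas phase that comes to 38.9 kcal/mol. Its companion is a barrier in free energy (low modes after Grimme, 1 atm) above the reactant at its lowest located minimum at ωB97M-V/def2-TZVP//B3LYP-D3(BJ)/def2-SVP in the gas phase that comes to 39.1 kcal/mol.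

B: What is the standard state about?

A: For a dissolved species the standard state of a free energy is a fixed concentration, the reference at which its free energy is counted. On that reference the same saddle point stands at a barrier in free energy (low modes after Grimme, 1 M) above the reactant at its lowest located minimum at ωB97M-V/def2-TZVP//B3LYP-D3(BJ)/def2-SVP in the gas phase that comes to 39.1 kcal/mol.

B: Is there a second zero for the count?

A: Yes, and from it comes a barrier in electronic energy above the minimum at the reactant end of the path at ωB97M-V/def2-TZVP//B3LYP-D3(BJ)/def2-SVP in the gas phase that comes to 42.8 kcal/mol.

B: Where does the step lead?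

A: The path ends with a -41.4 kcal/mol reaction energy in electronic energy between the minima at the two ends of the path at ωB97M-V/def2-TZVP//B3LYP-D3(BJ)/def2-SVP in the gas phase. The same path carries a -46.6 kcal/mol reaction energy in electronic energy between the minima at the two ends of the path at B3LYP-D3(BJ)/def2-SVP in the gas phase. The separated molecules show a -36.4 kcal/mol reaction energy in electronic energy between the separate, relaxed molecules of the two sides at ωB97M-V/def2-TZVP//B3LYP-D3(BJ)/def2-SVP in the gas phase. The blind forecast of -50.0 kcal/mol for the reaction energy in electronic energy between the separate, relaxed molecules of the two sides at ωB97M-V/def2-TZVP//B3LYP-D3(BJ)/def2-SVP in the gas phase came out 13.6 kcal/mol too low.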